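`Fc1c(F)c(F)c([C:3]#[N+:2][S-:6])c(F)c1F.CS[CH:4]=[CH2:9]`

We have two bonds to make on this board, C3-C9 and S6-C4, and the whole step reads `Fc1c(F)c(F)c([C:3]#[N+:2][S-:6])c(F)c1F.CS[CH:4]=[CH2:9]>>CS[C@@H:4]1[S:6][N:2]=[C:3](c2c(F)c(F)c(F)c(F)c2F)[CH2:9]1`. No bond breaks outright. C9-C4 drops to a single bond, and C3-N2 is drawn triple on the left and double on the right. Let us read the partners. In `Fc1c(F)c(F)c([C:3]#[N+:2][S-:6])c(F)c1F` the positive formal charge stands on N2 and the negative one on S6, and C3 carries a benzene ring with five fluorines. In `[CH2:9]=[CH:4]SC` we see a methylene end, C9, and C4 carries the sulfur of the methylthio group. On the right, in `CS[C@H:4]1[CH2:9][C:3](c2c(F)c(F)c(F)c(F)c2F)=[N:2][S:6]1`, the atoms C4, S6, N2, C3 and C9 make a five-membered ring, and S6 is still bonded to N2. The step drawn here, read from left to right, is a 1,3-dipolar cycloaddition of a nitrile sulfide to an alkene.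

Now for the energies. We take the saddle point and the minima on both sides as optimised at B3LYP-D3(BJ)/def2-SVP in the gas phase. Every other level here is a single point on those geometries. Three questions go on the board. How high is the saddle point at the geometry's own level? What do the other levels give for these same structures? And what shift does each one bring? One convention for all of this: what follows is electronic energy at B3LYP-D3(BJ)/def2-SVP in the gas phase wherever nothing else is named, with each barrier counted from the separated molecules.

We start with the separated molecules. From them, the saddle point stands at a barrier of 1.1 kcal/mol in electronic energy above the separated molecules at B3LYP-D3(BJ)/def2-SVP in the gas phase. We can also start the count from the complex of the two partners. Counted that way, the saddle point stands at a barrier of 12.2 kcal/mol in electronic energy above the complex of the two partners at B3LYP-D3(BJ)/def2-SVP in the gas phase. Counted from the complex of the two partners the barrier in electronic energy at B3LYP-D3(BJ)/def2-SVP in the gas phase is 11.1 kcal/mol higher than counted from the separated molecules. The depth of the complex is no sharp number here: in a double-zeta basis close partners borrow each other's basis functions, and that lowers both the complex and the transition state by a few kcal/mol against the separated molecules.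

Now we leave the structures as they are and change the level. We begin with B3LYP/def2-SVP, which carries no dispersion term. For this saddle point we now write down a barrier of 10.0 kcal/mol in electronic energy above the separated molecules at B3LYP/def2-SVP//B3LYP-D3(BJ)/def2-SVP in the gas phase. Then we change both functional and basis set and go to PBE0-D3(BJ)/def2-TZVP. Here the board gets a barrier of 2.7 kcal/mol in electronic energy above the separated molecules at PBE0-D3(BJ)/def2-TZVP//B3LYP-D3(BJ)/def2-SVP in the gas phase.

Now the other end of the step, the product against the two reactants. We begin the row with a reaction energy of -46.4 kcal/mol in electronic energy between the separate, relaxed molecules of the two sides at B3LYP-D3(BJ)/def2-SVP in the gas phase. Next to it we write a reaction energy of -35.5 kcal/mol in electronic energy between the separate, relaxed molecules of the two sides at B3LYP/def2-SVP//B3LYP-D3(BJ)/def2-SVP in the gas phase. The row closes with a reaction energy of -53.5 kcal/mol in electronic energy between the separate, relaxed molecules of the two sides at PBE0-D3(BJ)/def2-TZVP//B3LYP-D3(BJ)/def2-SVP in the gas phase.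

Back to the saddle point, and to the shifts. What does the dispersion term do to this barrier? At B3LYP-D3(BJ)/def2-SVP, in electronic energy, the D3(BJ) dispersion term lowers the barrier, counted from the separated molecules, by 8.9 kcal/mol. And what shift comes with the remaining level? Set against B3LYP-D3(BJ)/def2-SVP, PBE0-D3(BJ)/def2-TZVP//B3LYP-D3(BJ)/def2-SVP raises the barrier, counted from the separated molecules, by 1.7 kcal/mol, both in electronic energy in the gas phase.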